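The bonds to be broken and remade in `O=[C:6]1[CH:2]=[CH:4][C@:5]1(F)Cc1ccccc1>>O=[C:6]=[CH:2]/[CH:4]=[C:5](\F)Cc1ccccc1` are C6-C5, C6-C2, C4-C5 and C2-C4. The reactant `O=[C:6]1[CH:2]=[CH:4][C@:5]1(F)Cc1ccccc1` holds a four-membered ring of C6, C2, C4 and C5. C6 carries the carbonyl oxygen, C2 and C4 each carry one hydrogen and share the ring double bond, and C5 is a stereocentre, bonded to C6, C4, the fluorine and the methylene of the benzyl group. C6-C5 breaks. C6-C2 rises to a double bond, C4-C5 rises to a double bond, and C2-C4 drops to a single bond. No two atoms become newly bonded, and the one connection lost lies in the ring, so the ring opens. One molecule goes in and one comes out, with the same atoms: the step is an isomerisation, and no drawn structure carries a formal charge. The electron bookkeeping covers two pairs: the pair of C6-C5 and the second pair of C2-C4 end up as the second pairs of C6-C2 and C4-C5. The carbonyl group stays in place at C6, which therefore ends with two double bonds, one to oxygen and one to C2, so the product `O=[C:6]=[CH:2]/[CH:4]=[C:5](\F)Cc1ccccc1` is a ketene. An open chain now runs from the oxygen through C6, C2 and C4 to C5. C5 has three neighbours in the product and is no longer a stereocentre; the drawing instead fixes the C4-C5 double bond, with the fluorine on the same side as C2 and the benzyl group on the opposite side. The methylene and the phenyl ring of the benzyl group carry no labels, and none of their bonds changes. What remains is the height of the saddle point on this path.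

Each number in a solvent rests on single points at the gas-phase geometries, in electronic energy at B3LYP-D3(BJ)/def2-SVP, and is set against the gas phase; the barrier is counted from the minimum at the reactant end of the path; up to 0.5 kcal/mol counts as about the same. For this ring opening the calculation gives a barrier of 33.3 kcal/mol in the gas phase. For acetonitrile, the conductor-like model raises the barrier by 1.7 kcal/mol; SMD raises it by 2.0 kcal/mol. For toluene, the conductor-like model raises the barrier by 0.9 kcal/mol; SMD raises it by 1.1 kcal/mol. Of the two solvents in the conductor-like model, acetonitrile gives the higher barrier, by 0.8 kcal/mol. The charges are IAO charges. The labelled atoms are the carbonyl carbon C6, the two alkene carbons C2 and C4, and C5, which bears the fluorine and the benzyl group; at them C6-C5 breaks, C6-C2 and C4-C5 rise to double bonds, and C2-C4 drops to a single bond. At the transition state the labelled atoms bear about as much charge, signs aside, as at the reactant end of the path. Take 100 steps computed alike whose labelled atoms bear about as much charge, signs aside, at the transition state: acetonitrile in the conductor-like model lowers the barrier in 51 of them, leaves it about the same in 33 and raises it in 16; this step is among the 16 with the higher barrier; in SMD acetonitrile raises this step's barrier.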